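On seeing `[H]/N=C(\N)N/C=C(\C)N` beside `[H]/N=C1/N[C@H]1C(C)(N)N`, the forecaster thought of an amino group that wanders from one carbon to another while the chain between them folds into a small ring. The labelled reaction is `[H]/N=[C:5](/N/[CH:3]=[C:1](\C)N)[NH2:9]>>[H]/N=[C:5]1/N[C@H:3]1[C:1](C)(N)[NH2:9]`.

What has to happen can be read from the drawings. C5 carries an imine nitrogen, the amino nitrogen N9 and a bridging nitrogen that leads on to C3. C3 is doubly bonded to C1, and C1 bears a methyl group and an amino group. In the product the bond C5-N9 is lost, the bond C1-N9 is a new bond, and C5-C3 closes a ring of three atoms made of C5, C3 and the bridging nitrogen. C1 ends with two amino groups and the methyl group. The reacting atoms C5, N9, C1 and C3 make up a ring of four atoms at the transition state.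

How high would the climb be? The forecaster reasoned that C3 should attack C5 and that C1 should then be ready to capture N9. It thought that the geometry would be awkward, since the migrating nitrogen would have to span C5 and C1 while the small ring closes. The forecaster argued, partly in error, that the product would give up the conjugation on both sides of the bridging nitrogen (only the C3 side loses it outright, since that nitrogen stays bonded to the imine carbon C5). From this it expected a product lying above the reactant and a very high barrier.

Where on the path would the saddle point lie? The forecaster reasoned that a product so high in energy should lend its look to the transition state. It expected the new carbon-carbon contact to be short already, and it expected the new carbon-nitrogen contact to be drawn in as well.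

What does the geometry of the saddle point look like? The calculation gives lengths of 2.00 Å for C5-C3 and 1.59 Å for C1-N9 and 1.68 Å for C5-N9 at the transition state. For reference, the path ends with a C5-C3 distance of 1.46 Å at the product end of the path and a C1-N9 distance of 1.47 Å, and it starts with a C5-N9 distance of 1.39 Å at the reactant end of the path.

How far has each bond come? Here charges are IAO charges and bond orders are Wiberg bond orders in the IAO basis, at B3LYP-D3(BJ)/def2-SVP. By this measure C1-N9 has covered 79% of the way to its product bond order at the transition state, and C5-C3 has covered 29% of the way to its product bond order. C5-N9 has covered 42% of the way to its product bond order. Over the whole set, on average the three forming and breaking bonds stand at 50% of their change in bond order. The calculation also gives a synchronicity of 0.71 at the transition state, and the path has a single stage.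

How do the charges on the four atoms respond? The calculation gives C3 with a charge of -0.17 e at the reactant end of the path and N9 with a charge of -0.52 e. At the saddle point it gives C3 with a charge of -0.37 e at the transition state and N9 with a charge of -0.34 e.

What does the step cost? For the energies, the level is ωB97M-V/def2-TZVP//B3LYP-D3(BJ)/def2-SVP in the gas phase and the energies are given in electronic energy, unless something else is named; a barrier is counted from the minimum at the reactant end of the path. The calculation gives an 84.2 kcal/mol barrier in electronic energy above the minimum at the reactant end of the path at ωB97M-V/def2-TZVP//B3LYP-D3(BJ)/def2-SVP in the gas phase. Between the two ends it gives a reaction energy of 30.7 kcal/mol in electronic energy between the minima at the two ends of the path at ωB97M-V/def2-TZVP//B3LYP-D3(BJ)/def2-SVP in the gas phase.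

The verdicts come item by item. On the barrier: the blind forecast of 58.0 kcal/mol for the barrier in electronic energy above the minimum at the reactant end of the path at ωB97M-V/def2-TZVP//B3LYP-D3(BJ)/def2-SVP in the gas phase came out 26.2 kcal/mol too low. On the place of the saddle point: the blind forecast that the transition state would be late does not hold: the saddle point is central. On the ring-closing contact: the blind forecast of 2.00 Å for C5-C3 at the transition state came out exactly right, which counts as a hit. On the contact between the migrating nitrogen and its new carbon: the forecast of 1.90 Å for C1-N9 came out 0.31 Å too long.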